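The reactant `C[C:6](C)=[CH:8]/[C:7](C)=[CH:2]/O` is an open chain of four conjugated carbons, C6, C8, C7 and C2, drawn with two double bonds. C6 at one end carries two methyl groups; its neighbour C8 bears a hydrogen. C7 carries one methyl group, and the other end, C2, bears a hydrogen and the hydroxyl group. In the product `C[C:6]1(C)[CH:8]2[CH:2](O)[C:7]21C` the same four carbons are all joined by single bonds. The bond C7-C6 forms and the bond C2-C8 forms, so each chain end becomes attached to the inner carbon that was not its neighbour. The bond C7-C2 drops to a single bond, and C6-C8 drops to a single bond as well. The central link between C8 and C7 is kept and becomes the edge shared by two three-membered rings of the product, one closed through C6 and one through C2. The substituents stay where they were: the two methyl groups on C6, the methyl group on C7, the hydroxyl group on C2. At the saddle point the reacting atoms form a ring of four atoms. The saddle point and the minima on both sides of it were optimised at B3LYP-D3(BJ)/def2-SVP in the gas phase; each further level enters as a single point on those structures. How high is the barrier of this double ring closure, and by how much does the number differ when another level evaluates the energies? The convention comes before any answer: barriers are counted from the minimum at the reactant end of the path; unless something else is named they are given in electronic energy, in the gas phase, at B3LYP-D3(BJ)/def2-SVP. The shifts are taken in turn, beginning with the level that has the same basis set. In the calculation, set against B3LYP-D3(BJ)/def2-SVP, B3LYP/def2-SVP//B3LYP-D3(BJ)/def2-SVP moves the barrier, counted from the minimum at the reactant end of the path, by 0.2 kcal/mol, which counts as about the same, both in electronic energy in the gas phase. For the remaining level, set against B3LYP-D3(BJ)/def2-SVP, ωB97M-V/def2-TZVP//B3LYP-D3(BJ)/def2-SVP lowers the barrier, counted from the minimum at the reactant end of the path, by 5.8 kcal/mol, both in electronic energy in the gas phase. Next come the barriers themselves, in the same order of levels. The level of the geometries yields a barrier of 77.3 kcal/mol in electronic energy above the minimum at the reactant end of the path at B3LYP-D3(BJ)/def2-SVP in the gas phase. The single points on these structures then give a barrier of 77.5 kcal/mol in electronic energy above the minimum at the reactant end of the path at B3LYP/def2-SVP//B3LYP-D3(BJ)/def2-SVP in the gas phase. With the remaining level the step has a barrier of 71.5 kcal/mol in electronic energy above the minimum at the reactant end of the path at ωB97M-V/def2-TZVP//B3LYP-D3(BJ)/def2-SVP in the gas phase. What separates the open chain from the bicyclic product in energy? The level of the geometries finds a reaction energy in electronic energy between the minima at the two ends of the path at B3LYP-D3(BJ)/def2-SVP in the gas phase that comes to 29.8 kcal/mol. Beside it stands a reaction energy in electronic energy between the minima at the two ends of the path at B3LYP/def2-SVP//B3LYP-D3(BJ)/def2-SVP in the gas phase that comes to 29.9 kcal/mol. The final single points lead to a reaction energy in electronic energy between the minima at the two ends of the path at ωB97M-V/def2-TZVP//B3LYP-D3(BJ)/def2-SVP in the gas phase that comes to 25.1 kcal/mol.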